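`O=[N+]([O-])c1cc[c:8]([S@@+:2]([CH2-:1])[CH2:5][CH3:6])cc1`

Reacting atoms first. S2 carries three carbons: C1, a methylene with a formal minus charge; C5, the inner carbon of an ethyl group; and C8, a carbon of the six-membered benzene ring, with a nitro group opposite it across that ring. S2 itself bears the formal plus charge and is drawn with a defined configuration. The reaction to work from: `O=[N+]([O-])c1cc[c:8]([S@@+:2]([CH2-:1])[CH2:5][CH3:6])cc1>>O=[N+]([O-])c1cc[c:8]([S:2][CH3:1])cc1.[CH2:5]=[CH2:6]`. The step drawn here, read from left to right, is an alpha',beta elimination of a free sulfonium ylide over five centres, the ylide carbon taking the beta hydrogen, giving an alkene and a sulfide.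

Now the atoms one by one. C6 is the methyl carbon of the ethyl group, and H6 is one of its three hydrogens. H6 passes from C6 to C1: H6-C6 breaks and H6-C1 forms. C5-S2 breaks as well, which takes C5 off the sulfur. C6-C5 rises to a double bond, and this pair of carbons leaves as ethene. C1 ends as a methyl carbon, with the former H6 as its third hydrogen. The other product is methyl nitrophenyl sulfide, a neutral molecule in which S2 is joined to C1 and C8 and neither formal charge remains.

Every barrier is taken from the reactant at its lowest located minimum; barriers are told in electronic energy, at B3LYP-D3(BJ)/def2-SVP; no structure was relaxed in a solvent model: each such model acts on the gas-phase geometries as they are. This step's barrier stands at 12.3 kcal/mol in the gas phase and at 13.6 kcal/mol in a conductor-like polarizable continuum model of acetonitrile, a shift of +1.3 kcal/mol with the change of medium. Among the steps counted for the class, 62 in all, the median of the shifts is +1.2 kcal/mol, and +0.3 kcal/mol to +2.2 kcal/mol is the span of eight in ten; this step belongs to those counted and lies within that span. As for a further step of this class, the barrier in the gas phase plus 1.2 kcal/mol serves as the estimate of the one in the conductor-like model of acetonitrile, the margin being 1.0 kcal/mol, the span's greatest distance from the median; the margin is on the shift alone, not on how true the continuum model is; the margin of this class is larger than half of its median shift (1.0 kcal/mol against 1.2 kcal/mol): in eight of ten counted steps the barrier shifts the same way, by +0.3 kcal/mol at one end and +2.2 kcal/mol at the other, so the class gives the direction and not the size. On the present step 12.3 kcal/mol plus 1.2 kcal/mol comes out at 13.5 kcal/mol, beside 13.6 kcal/mol computed in the conductor-like model of acetonitrile; the gap, 0.1 kcal/mol, lies inside the margin; had nothing been added, 1.3 kcal/mol would lie between the two. On the same geometries the more reliable ωB97M-V/def2-TZVP gives this step a gas-phase barrier of 20.6 kcal/mol.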